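Start with what the forecaster had in front of it: the structures, the bonds that change, the level and the medium. It had no number from any calculation, so it saw no energy, no length and no bond order. You can take the same seat, because here is the step as drawn: `C[C:1]1=[C:4](OC(F)(F)F)[C@H:9]2CC[C@@H:3]1[C:6]2=[O:5]>>C[C:1]1=[CH:3]CC[CH:9]=[C:4]1OC(F)(F)F.[C-:6]#[O+:5]`

The step drawn here, read from left to right, is a cheletropic loss of carbon monoxide from a cyclic ketone to a diene.

Read the left side with me. C6 is the carbonyl carbon, double-bonded to O5 and joined to both C3 and C9, so it bridges the ring. C1 carries the methyl group and C4 carries the trifluoromethoxy group. Two bonds break, C9-C6 and C3-C6. C9-C4 and C1-C3 rise to double bonds, C6-O5 rises to a triple bond, and C4-C1 drops to a single bond. The organic product keeps a six-membered ring, and C6 leaves with O5 as carbon monoxide.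

What did the forecaster make of this? The forecaster reasoned that both bridge bonds would break in one event. It judged the driving force to be large, with a conjugated diene and a very stable diatomic as the products. The forecaster concluded that such a driving force should keep the barrier in check. It assumed that the groups on C1 and C4 would matter little for the height of that barrier, but that they would break the symmetry of the two bonds. It reasoned that C9-C6 should be the longer of the pair at the transition state, because C9 should gain the better-stabilized double bond next to the oxygen donor on C4. Both lengths were guessed on that footing, and the transition state was expected to be central.

Now for the calculation, and for energies you need the convention: the level is ωB97M-V/def2-TZVP//B3LYP-D3(BJ)/def2-SVP in the gas phase and the energies are given in electronic energy, unless something else is named; a barrier is counted from the reactant at its lowest located minimum. How high is the climb? The calculation gives a barrier of 37.3 kcal/mol in electronic energy above the reactant at its lowest located minimum at ωB97M-V/def2-TZVP//B3LYP-D3(BJ)/def2-SVP in the gas phase. The blind forecast of 19.0 kcal/mol for the barrier in electronic energy above the reactant at its lowest located minimum at ωB97M-V/def2-TZVP//B3LYP-D3(BJ)/def2-SVP in the gas phase lies 18.3 kcal/mol under the calculated value. For the whole step, the balance is a reaction energy in electronic energy between the separate, relaxed molecules of the two sides at ωB97M-V/def2-TZVP//B3LYP-D3(BJ)/def2-SVP in the gas phase that comes to 7.1 kcal/mol. That is uphill, so the forecaster's guess of a large driving force does not hold in electronic energy at this level.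

What does the saddle point look like? It has a single imaginary frequency of 478i cm-1, and the path runs in one stage. Look at the bridge, which has C9-C6 measuring 1.55 Å at the reactant end of the path and C3-C6 measuring 1.55 Å. Move along to the saddle point, with C9-C6 measuring 2.11 Å at the transition state; the forecast of 2.20 Å for C9-C6 is 0.09 Å longer than the calculated value and counts as a hit. The partner bond stands at C3-C6 measuring 2.07 Å. The forecast of 2.12 Å for C3-C6 is 0.05 Å longer than the calculated value and counts as a hit. C9-C6 at the transition state, 2.11 Å, is longer than C3-C6, 2.07 Å.

Lengths are one measure, and bond orders and charges are another: the bond orders are of Wiberg's kind, in the IAO basis and the charges are IAO charges, at B3LYP-D3(BJ)/def2-SVP. Take C6, which shows a charge of 0.40 e on C6 at the reactant end of the path, beside a charge of 0.19 e on C6 at the transition state. Around the ring you find a bond order of 1.36 for C9-C4, a bond order of 1.35 for C1-C3 and a bond order of 1.35 for C4-C1. The departing fragment shows a bond order of 2.23 for C6-O5. In the bridge sit a bond order of 0.39 for C9-C6 and a bond order of 0.41 for C3-C6. Counted as progress, C9-C6 has made 57% of its change in bond order, and C3-C6 has made 55% of its change in bond order. At the transition state, C9-C6 and C3-C6 are about equally far along. The two breaking bonds have made 56% of their change in bond order on average at the transition state, with a synchronicity of 0.99 at the transition state.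

And the transition state as a whole? The blind forecast that the transition state would be central holds: the transition state is central.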